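`C[C:2]([O:8][C@@H:3](C1OCCO1)[CH:9]=[CH2:1])=[CH2:6]`

Start with what hangs on the atoms that react. C2 carries a methyl group and a methylene end, C6, and it is joined to the ether oxygen O8. On the other side of O8 sits C3, a stereocentre with one hydrogen. C3 also bears a vinyl group, made up of C9 and its methylene end C1, and a dioxolane ring, attached through the ring's acetal carbon. That ring has five atoms, two of them oxygens. So the methyl group stands directly on C2, the dioxolane ring stands directly on C3, and C6, C9 and C1 carry hydrogens alone. The whole reactant is `C[C:2]([O:8][C@@H:3](C1OCCO1)[CH:9]=[CH2:1])=[CH2:6]`, an open-chain ether with a carbon-carbon double bond in each of its two arms.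

Now follow the chain: C6, C2, O8, C3, C9, C1. Its two ends are the atoms that meet. At the transition state these six atoms form a ring, boat-shaped. In this step C6-C1 forms and O8-C3 breaks. C2-O8 rises to a double bond and C6-C2 drops to a single bond. On the other arm, C3-C9 rises to a double bond and C9-C1 drops to a single bond.

The product is `C[C:2](=[O:8])[CH2:6][CH2:1]/[CH:9]=[CH:3]/C1OCCO1`, an open chain with a methyl ketone at one end and an acetal at the other. The methyl group stays on C2, now the ketone carbon, with O8 as its oxygen. C6 and C1 are now two methylene groups in a row, between the ketone carbon and the alkene. C9 and C3 make up that alkene, drawn trans, and the stereocentre of the reactant is gone. The dioxolane ring stays on C3, now an alkene carbon that still has its one hydrogen. The ring's five atoms are the same in reactant and product.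

31 reactions that we have computed ourselves make up a card of this reaction's class: each, as drawn, a Claisen-type [3,3]-sigmatropic rearrangement of an allyl vinyl or allyl aryl ether, sulfide or amine, each with a path that joins its two ends; all of them are computed here along the path that passes through a boat-shaped saddle point and forms the new stereogenic double bond in the (E) form, start from a 2,4-disubstituted allyl vinyl ether, and vary in the group on the oxygen-bearing allyl carbon, with a methyl group on the oxygen-bearing vinyl carbon. The level is ωB97M-V/def2-TZVP//B3LYP-D3(BJ)/def2-SVP in the gas phase, the energies are electronic, and a barrier counts from the minimum at the reactant end of the path. The card's barriers have a median of 30.1 kcal/mol; eight of ten lie between 27.0 kcal/mol and 34.2 kcal/mol. The card's test on itself: each member is left out in turn and given the median of the others; the mean absolute error is 3.1 kcal/mol, and 13% of the estimates lie within two kcal/mol. Made without this reaction, the estimate is 29.8 kcal/mol. Its calculated barrier is 34.5 kcal/mol. Among the card's barriers this one lies over the upper end of the span that holds eight of ten. At 4.7 kcal/mol too low, the estimate's miss is larger than the card's mean error of 3.1 kcal/mol. At the saddle point, C6-C1 measures 2.44 Å to 2.60 Å in eight of ten of the card's reactions, 2.52 Å by the card's estimate and 2.44 Å in the calculation; O8-C3 measures 1.95 Å to 2.00 Å in eight of ten of the card's reactions, 1.98 Å by the card's estimate and 1.98 Å in the calculation. As judged by how far its bonds have changed, the saddle point is central.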